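Bonds form and break in `C[CH2:8][C@H:9]1C[N-:7][O:1][C:2]1=[NH2+]>>C[CH2:8][N:7]1C[CH:9]=[C:2](N)[O:1]1`, the first reaction, and in `O=[C:5]1[C:12](O)(O)[C@H:3]1O>>O=[CH:5][C:3](O)=[C:12](O)O`, the second reaction. The first reaction has one bond that forms and one that breaks. C8-N7 forms and C8-C9 breaks, and the methylene carbon C8 with its methyl group passes from the ring carbon C9 to the ring nitrogen N7. The second reaction has one bond that forms and two that break. C5-H3 forms, C3-H3 breaks and C12-C5 breaks: the hydrogen H3 passes from C3 to C5, and the three-membered ring opens.

The reactant of the first reaction is a five-membered ring, and its atoms run in the order C2, O1, N7, an unlabelled methylene carbon, C9, and back to C2. Oxygen and nitrogen are direct neighbours in this ring. N7 carries a formal negative charge and bears no hydrogen; its two bonds go to O1 and to the unlabelled methylene carbon. C2 carries an iminium group outside the ring, a carbon-nitrogen double bond whose nitrogen bears two hydrogens and a formal positive charge. C9 is a stereocentre: it holds one hydrogen, the ethyl group and its two ring neighbours. The two formal charges stand on different atoms and cancel; the molecule is neutral overall.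

The product of the first reaction is again a five-membered ring, with the same atoms in the same sequence. The ethyl group now stands on N7, which is neutral and carries three bonds, to C8, to O1 and to the unlabelled methylene carbon. C2-C9 rises to a double bond, and C9, now bearing one hydrogen and two ring neighbours, is a stereocentre no longer. The iminium group has become a neutral amino group on C2, and C2 stands bonded to that amino group, to O1 and to C9. What is new at the end is an ethyl group on nitrogen and a ring double bond that carries an amino group at one end; both formal charges are gone.

The reactant of the second reaction is a cyclopropanone that bears three hydroxyl groups. C5 is the carbonyl carbon, C12 holds two hydroxyl groups, and C3 holds one hydroxyl group and H3. All three ring atoms are carbon, each is bonded to the other two, and neither side of the drawing shows a formal charge. The product of the second reaction is an open chain of the same three carbons, in the order C5, C3, C12. C5 keeps its carbonyl oxygen and now bears the former H3: it is an aldehyde carbon. C12-C3 rises to a double bond, with one hydroxyl group at C3 and two at C12. What is new at the end is an aldehyde group joined to a carbon-carbon double bond with three hydroxyl groups on it, and the ring is gone.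

The first reaction is an ethyl shift from carbon to nitrogen around the ring, the second a ring opening with a hydrogen shift. Both reactions break one carbon-carbon single bond, and in both the carbon that gives up that bond ends in a new carbon-carbon double bond. Both also move a group from one atom to another within the same molecule: an ethyl group in the first reaction, a hydrogen in the second. The new bond to the moving group joins carbon to nitrogen in the first reaction and carbon to hydrogen in the second. The ring stays in the first reaction and disappears in the second. Formal charges stand on the left of the first drawing and nowhere in the second. The substituents differ too: the first reactant has an ethyl group, a ring oxygen and two nitrogens, while the second has hydroxyl groups and a carbonyl group, and no nitrogen. Counting bonds to hydrogen on the reactants gives ten for the first reaction: three on the methyl carbon, two on C8, one on C9, two on the unlabelled ring carbon and two on the iminium nitrogen. The same count gives four for the second reaction: three on the hydroxyl oxygens and H3 on C3. Hydrogen is the element to watch at the changing bonds: in the second reaction a hydrogen is among the atoms whose bonds form or break, in the first reaction none is; both start from one molecule and end as one; the two are paired because their electronic barriers lie within 5.0 kcal/mol, their heavy atoms within three, they share no molecule and are not of one class.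

Each product holds exactly the atoms of its reactant, with the moving ethyl group and the moving hydrogen relocated inside one molecule. Each barrier is counted from the minimum at the reactant end of the path; all stand at ωB97M-V/def2-TZVP on geometries from B3LYP-D3(BJ)/def2-SVP in the gas phase. Zero-point and thermal terms come from a frequency calculation at B3LYP-D3(BJ)/def2-SVP, at 298.15 K. The barrier of the first reaction, kind by kind, in kcal/mol: 49.6 (electronic energy), 48.3 (with zero-point energy), 47.8 (enthalpy), 49.0 (free energy, harmonic, 1 atm), 48.8 (free energy, low modes after Grimme, 1 M). For the second reaction, in kcal/mol: 52.3 in electronic energy, 49.8 with zero-point energy, 49.4 as an enthalpy, 50.2 as a free energy (harmonic, 1 atm), 50.2 as a free energy (low modes after Grimme, 1 M). Moving the standard state from 1 atm to 1 M leaves both free-energy barriers as they are: in each reaction one species goes in and one saddle point comes out. What is left of the last step once the standard state is set aside, about -0.1 in the first reaction and about 0.0 kcal/mol in the second, is the low modes' treatment after Grimme.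

In electronic energy the second reaction's barrier is the higher by 2.7 kcal/mol, in free energy (low modes after Grimme, 1 M) by 1.4 kcal/mol: the gap has shrunk by 1.3 kcal/mol. Zero-point energy gives +1.2, the step to enthalpy -0.1, the step to free energy +0.4 and the last step -0.2 kcal/mol to the first reaction's barrier less the second's: in sum +1.3 kcal/mol, from -2.7 kcal/mol in electronic energy to -1.4 kcal/mol in free energy (low modes after Grimme, 1 M); a plus raises the first reaction's barrier against the second's. No other step moves the gap as far as zero-point energy does; that step leads in 74 of every 100 pairs of this kind (a hydrogen at the changing bonds in one reaction alone; both from one molecule to one) drawn as this one is, computed alike, in which one step leads at all. Adding zero-point energy moves the second reaction's barrier by -2.5 and the first reaction's by -1.3 kcal/mol: the second reaction's step is the lower by 1.2 kcal/mol. C3-H3 stands in the second reaction at the ring carbon that also bears a hydroxyl group, between the carbonyl carbon C5 and the carbon C12 with its two hydroxyl groups. Above 2,500 cm-1 the first reaction has ten modes in the reactant and ten at the saddle point, the second four and three; in both the first count equals the number of bonds to hydrogen atoms; C3-H3, the one bond to hydrogen that breaks in the second reaction, stands beside one such mode that is missing at its saddle point; the first reaction has no bond to hydrogen that breaks and keeps every such mode. Each drawn molecule divides into its bonds to hydrogen and everything else: the first reaction's zero-point step has +0.5 from the modes above 2,500 cm-1 and -1.8 kcal/mol from all other modes together, the second's -4.5 and +2.0 kcal/mol: the part of the modes above 2,500 cm-1 is the lower in the second reaction, by 5.0 kcal/mol. For the ethyl shift and the ring opening as a pair, as in 79 of 100 pairs of this kind, the reaction with a hydrogen among the atoms whose bonds form or break has the lower zero-point step; this share is counted over all pairs of the kind, and asks only which zero-point step is the lower. The modes above 2,500 cm-1 are the stretches of the bonds to hydrogen; in the second reaction the hydrogen whose bond breaks has no such stretch at the saddle point, and that stretch's zero-point energy comes off the barrier; all other modes together take back 3.8 kcal/mol of the 5.0 kcal/mol that the modes above 2,500 cm-1 put between the two zero-point steps.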